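Read the drawn structures before any energy: `c1c(/[N:6]=[CH:3]/[C@]23O[C@@H]3C[C@@H](CC2)C(=C)C)ccc(c1)F.[C:9]([C@H]1[N:5](/[CH:2]=[CH:10]\C)CCC1)(=O)[OH:11]>>[C:9]([O-:11])(=O)[C@@H]1CCC/[N+:5]1=[CH:2]\[C@@H:10]([C@H:3]([NH:6]c1ccc(F)cc1)[C@@]12O[C@@H]1C[C@H](C(C)=C)CC2)C`. In the substrate, C3 carries a hydrogen, is double-bonded to N6 and has an epoxide carbon as its other neighbour; N6 bears a fluorophenyl group. In the propanal proline enamine, C10 carries a methyl group and is double-bonded to C2, and C2 is bonded to N5, the ring nitrogen of proline. The acid group of proline holds O11 and its hydrogen H11, with C9 as its carbon. The product has two new bonds, C3-C10 and N6-H11, and H11-O11 is lost. There C3-N6 and C2-C10 are drawn as single bonds and N5-C2 as a double bond; N5 carries a positive formal charge and O11 a negative one.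

As drawn, the step is an addition of a proline enamine to an imine.

What has to be known before a barrier for this step means anything? How high is the saddle point, in which kind of energy, and counted from what? These questions need a convention: gas-phase electronic energy is meant, measured from the isolated molecules, where nothing else is named. A neural network potential named OrbMol v2 produced both energies and geometries. This step has a barrier of 2.5 kcal/mol in electronic energy above the isolated molecules. The path was followed from one initial conformer.

Is that the figure to trust, once vibrations and the standard state enter? The treatment of low modes after Grimme gives each vibration an entropy between that of a harmonic oscillator and that of a free rotor, nearer the rotor the softer the vibration, while zero-point energy and enthalpy stay harmonic. The same saddle point then carries a barrier of 18.8 kcal/mol in free energy (298 K, 1 atm, low modes after Grimme) above the separated molecules. Free energy instead of electronic energy raises the barrier measured from the separate molecules by 16.3 kcal/mol.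

And the zero of the count: can it be taken for granted, when two partners may stand apart or lie against each other? Back in electronic energy, the saddle point has a barrier of 16.3 kcal/mol in electronic energy above the two partners' complex. Counting from the two partners' complex instead of the separated molecules puts 13.8 kcal/mol on the electronic barrier. In free energy, the same saddle point has a barrier of 17.1 kcal/mol in free energy above the complex of both partners.

Where does the step lead? The step has a reaction energy that comes to 0.3 kcal/mol in electronic energy from the first minimum to the last (from the complex, not from the separated molecules). The potential was trained to match ωB97M-V in def2-TZVPD. One shift fitted to DFT on similar steps lowered the energy of the saddle point by three tenths of a kcal/mol.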